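Start with what hangs on the reacting atoms, since that is all I get to see at first. In `COc1ccc([C:8]#[N+:2][S-:6])cc1`, C8 carries the para-methoxyphenyl ring and is drawn with a triple bond to N2. N2 has the formal positive charge. S6 sits at the far end, bonded to N2 alone, with the formal negative charge and no other group on it. The partner `CC1=CC1` is a three-membered ring with one double bond. In the labelled form, `C[C:9]1=[CH:5]C1`, that double bond runs between C9 and C5. C9 bears the methyl group, C5 bears a single hydrogen, and the remaining ring atom is a methylene carbon.

Each partner offers two reacting ends, so there are two ways to pair them, and each pairing makes two new bonds. On the methyl-bearing carbon at sulfur path, C8-C5 forms and S6-C9 forms: `COc1ccc([C:8]#[N+:2][S-:6])cc1.C[C:9]1=[CH:5]C1>>COc1ccc([C:8]2=[N:2][S:6][C@@:9]3(C)C[C@@H:5]23)cc1`. On the methyl-bearing carbon at carbon path, C8-C9 forms and S6-C5 forms: `COc1ccc([C:8]#[N+:2][S-:6])cc1.C[C:9]1=[CH:5]C1>>COc1ccc([C:8]2=[N:2][S:6][C@@H:5]3C[C@:9]23C)cc1`. In both, C8-N2 drops to a double bond, and the bond between C9 and C5 drops to a single bond. The two products differ only in where the methyl group sits relative to sulfur: `COc1ccc(C2=NS[C@@]3(C)C[C@@H]23)cc1` against `COc1ccc(C2=NS[C@@H]3C[C@]23C)cc1`.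

Which pairing should have the lower barrier? The forecaster reasoned that S6 would be the nucleophilic end of the dipole and C8 the electrophilic end. It reasoned that the bond from sulfur to carbon should run ahead in the transition state. The natural partner for sulfur would be C5, the carbon with only a hydrogen on it. The forecaster mistakenly reasoned that electron deficiency should then land on C9, where the methyl group was thought to stabilize it, though a nucleophile bonding first to C5 would instead build up electron density on C9. The rival pairing would ask sulfur to approach the more substituted C9 and would push charge onto C5. The forecaster expected that the methyl-bearing carbon at carbon path would have the lower barrier, and it guessed a figure for the gap.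

The level is ωB97M-V/def2-TZVP//B3LYP-D3(BJ)/def2-SVP in the gas phase and the energies are given in electronic energy, unless something else is named; a barrier is counted from the separated molecules. The blind forecast that the methyl-bearing carbon at carbon path would have the lower barrier does not hold: the barrier in electronic energy above the separated molecules at ωB97M-V/def2-TZVP//B3LYP-D3(BJ)/def2-SVP in the gas phase on the methyl-bearing carbon at carbon path, 7.2 kcal/mol, is higher than that on the methyl-bearing carbon at sulfur path, 6.0 kcal/mol. On the size of the gap, the blind forecast of 1.5 kcal/mol for the gap by which the methyl-bearing carbon at carbon path would lie below the other, both barriers taken in electronic energy above the separated molecules at ωB97M-V/def2-TZVP//B3LYP-D3(BJ)/def2-SVP in the gas phase, came out 2.7 kcal/mol too large.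

Now the saddle points, one path at a time. Bond orders are Wiberg bond orders in the IAO basis and charges are IAO charges, at B3LYP-D3(BJ)/def2-SVP. The transition state is early in both paths. Take the pairing of C8 with C5 and of S6 with C9: C8-C5 stands at 20% of its change in bond order at the transition state of the methyl-bearing carbon at sulfur path, and S6-C9 stands at 19% of its change in bond order. Over at the pairing of C8 with C9 and of S6 with C5, C8-C9 stands at 20% of its change in bond order at the transition state of the methyl-bearing carbon at carbon path, and S6-C5 stands at 22% of its change in bond order. S6-C5 and C8-C9 are about equally far along at the transition state of the methyl-bearing carbon at carbon path.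

Setting the two paths side by side, the barrier in electronic energy above the separated molecules at ωB97M-V/def2-TZVP//B3LYP-D3(BJ)/def2-SVP in the gas phase of the methyl-bearing carbon at carbon path lies 1.2 kcal/mol above that of the methyl-bearing carbon at sulfur path. The methyl-bearing carbon at sulfur path is favoured over the methyl-bearing carbon at carbon path, of the paths computed.

What sets the two transition states apart? Begin with the carbon that carries the aryl ring: the charge on C8 at the transition state of the methyl-bearing carbon at sulfur path, 0.12 e, and that at the transition state of the methyl-bearing carbon at carbon path, 0.11 e, are about the same. Sulfur comes next, and there the charge on S6 at the transition state of the methyl-bearing carbon at carbon path, 0.01 e, is more positive than that at the transition state of the methyl-bearing carbon at sulfur path, -0.02 e. Then the two carbons of the ring double bond. The methyl-bearing carbon at sulfur path has C5 with a charge of -0.21 e at the transition state of the methyl-bearing carbon at sulfur path and C9 with a charge of 0.04 e. The methyl-bearing carbon at carbon path has C5 with a charge of -0.15 e at the transition state of the methyl-bearing carbon at carbon path and C9 with a charge of -0.03 e.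

Moving on to the products, the reaction energy in electronic energy between the separate, relaxed molecules of the two sides at ωB97M-V/def2-TZVP//B3LYP-D3(BJ)/def2-SVP in the gas phase on the methyl-bearing carbon at carbon path, -75.0 kcal/mol, is higher than that on the methyl-bearing carbon at sulfur path, -76.5 kcal/mol.

One more look at the two barriers, for my own reference: the barrier in electronic energy above the separated molecules at B3LYP-D3(BJ)/def2-SVP in the gas phase on the methyl-bearing carbon at carbon path, 3.3 kcal/mol, is higher than that on the methyl-bearing carbon at sulfur path, 2.0 kcal/mol.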